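The first thought on seeing `C1C(N(CC#CC[N:7](C)CC)[C@H](C)C1)=O.C([CH2:1][Cl:8])(=O)NC>>CC[N@@+:7](C)(CC#CCN1C(=O)CC[C@H]1C)[CH2:1]C(=O)NC.[Cl-:8]` would be of two neutral molecules moving towards an ion pair. What happens here is a displacement of halide from an alkyl halide by a tertiary amine. In the substrate, N7 carries an ethyl group, a methyl group and a chain with a carbon-carbon triple bond. That chain ends at the ring nitrogen of a five-membered lactam. In the chloroacetamide, C1 stands between Cl8 and the amide carbonyl carbon. N7-C1 forms and C1-Cl8 breaks, and in the product N7 bears four carbon substituents and a formal positive charge.

The forecaster reasoned that N7 should attack C1 from the back and expel Cl8 as chloride. It reasoned that this separation of charge would be costly. Several features were thought to offset that cost. The forecaster argued that the adjacent amide carbonyl would activate C1. The amine was thought to be fairly electron-rich. The amide hydrogen might lean towards the departing chloride and add electrostatic stabilisation. Bringing two separate molecules together should then add a large entropy cost to the free energy barrier. For the geometry, the forecaster pictured a fairly late transition state, with much of the charge transferred to the departing chlorine. It reasoned that C1-Cl8 should be considerably stretched beyond its normal length. N7-C1 would remain longer than a finished ammonium bond.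

The neural network potential OrbMol v2 yielded both geometries and energies. Counting starts at the separated molecules, in gas-phase free energy (298 K and 1 atm, low modes treated after Grimme), if nothing else is said. For this step the computation yields a barrier of 32.4 kcal/mol. The blind forecast of 30.0 kcal/mol for the barrier lies 2.4 kcal/mol under the calculated value. The barrier comes from one starting conformer.

The geometry of the saddle point comes next, beginning with the three reacting atoms, which form an angle N7-C1-Cl8 of 165° in the transition state. Wiberg bond orders and charges are from GFN2-xTB. The two changing bonds appear there as N7-C1 with a bond order of 0.34 at the transition state and C1-Cl8 with a bond order of 0.53. These bond orders put the transition state earlier than the fairly late one that the forecaster pictured.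

For the bond to chlorine, the calculation shows a C1-Cl8 separation of 1.79 Å at the start of the path and C1-Cl8 at 2.30 Å in the transition state. The forecast of 2.35 Å for C1-Cl8 is 0.05 Å longer than the calculated value. On the nitrogen side, the computed structures show N7-C1 at 1.50 Å in the path's last minimum and N7-C1 at 2.10 Å at the saddle point. The guess of 2.02 Å for N7-C1 is 0.08 Å shorter than the calculated value. The potential stands in for ωB97M-V/def2-TZVPD.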